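`COC(=O)c1ccc([CH2:6][C:1][Cl:9])cc1`

Student: Which atoms change in this step, and where do I begin reading the drawing?

Tutor: Begin at the two reacting carbons. C1 carries the chlorine Cl9, and its neighbour C6 carries H6 and a benzene ring; the ring position opposite C6 bears a methyl ester group. Here is the step as drawn: `COC(=O)c1ccc([CH2:6][C:1][Cl:9])cc1>>COC(=O)c1ccc(/[CH:6]=[CH:1]\[Cl:9])cc1`. As drawn, from left to right, this step is a 1,2-shift of hydrogen in a singlet carbene. On the left stands the carbene, `COC(=O)c1ccc([CH2:6][C:1][Cl:9])cc1`. Its carbon C1 has two bonds and no hydrogen. C6 is a methylene carbon, and H6 is one of its two hydrogens. On the right stands an alkene, `COC(=O)c1ccc(/[CH:6]=[CH:1]\[Cl:9])cc1`. There, C1 is an alkene carbon bearing the former H6, and C6 is an alkene carbon bearing one hydrogen. As drawn, Cl9 and the ring stand on the same side of the double bond. The new bond on the product side is H6-C1, and H6-C6 is gone. C6-C1, drawn single on the left, rises to a double bond. Each side is one neutral molecule as drawn, and the two sides hold the same atoms. Throughout this class one molecule becomes another; the two reaction energies told here are taken between the reactant and the product, each at its lowest located minimum, as the product side's energy less the reactant side's; everything here is at B3LYP-D3(BJ)/def2-SVP in the gas phase, the geometries and harmonic frequencies too. This step has an electronic reaction energy of -64.4 kcal/mol; with zero-point energy it stands at -62.3 kcal/mol: a correction of +2.1 kcal/mol. Every vibration keeps some energy even at absolute zero, its zero-point energy; no molecule is gained or lost here, so the correction reflects stiffer or softer vibrations, not more or fewer of them. Over 14,077 computed steps of every class in which one molecule becomes another (up to 26 non-hydrogen atoms), the correction has a median of 0.0 kcal/mol, and four in five lie between -0.9 kcal/mol and +1.8 kcal/mol; without a class to go by, the estimate is the electronic reaction energy itself, give or take 1.8 kcal/mol. +1.6 kcal/mol is the median correction of 117 counted steps of this one class; four in five of them lie from +0.8 kcal/mol to +2.0 kcal/mol; the step told here stands over that range. The finer rule puts the reaction energy with zero-point energy of a further step of the class at its electronic reaction energy plus 1.6 kcal/mol, margin 0.8 kcal/mol, that range's farthest reach from its median; both margins are on the correction between the two kinds of energy, neither on the level's own error. On this step the coarser rule adds nothing: -64.4 kcal/mol against -62.3 kcal/mol computed, 2.1 kcal/mol apart, outside the coarser rule's margin of 1.8 kcal/mol. The class's rule, worked likewise: -64.4 kcal/mol plus 1.6 kcal/mol gives -62.8 kcal/mol, 0.5 kcal/mol from the computed -62.3 kcal/mol, inside the class's margin of 0.8 kcal/mol; here the class's rule comes nearer; a step beyond the end of the class's range that lies nearer the median can still lie inside the class's margin, which is that range's longer side.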